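The forecaster's first thought on seeing the structures was that the filled orbital of the charged molecule on the left would lie high in energy. Here is the step: `C/[N+:1]([CH2-:6])=[CH:2]\C.CCC[C:9]#[C:4]C>>CCC[C:9]1=[C:4](C)[C@@H:2](C)[N:1](C)[CH2:6]1`. The step drawn here, read from left to right, is a 1,3-dipolar cycloaddition of an azomethine ylide to an alkyne. Partner A is `[CH2-:6]/[N+:1](C)=[CH:2]/C`, which bears N1, C2 and C6, and partner B is `C[C:4]#[C:9]CCC`, which bears C4 and C9.

Reading the drawing comes before anything else. On the left, N1 carries a methyl group and stands between C2 and C6. C2 bears a methyl group, while C6 is a bare methylene end. Partner B is a plain internal alkyne: C4 bears a methyl group and C9 a propyl group. On the right, C2-C4 and C6-C9 are new bonds, and they close a five-membered ring of N1, C2, C4, C9 and C6, with C4 and C9 joined by a double bond and the C2-N1 double bond now a single bond. No bond breaks in the drawing; the two partners simply join.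

With that high filled orbital, partner A should add readily even to an unactivated alkyne. The forecaster argued that partner B carried no group to lower its empty orbital. It reasoned that the alkyl groups would raise that orbital slightly, so the barrier should stay above what activated alkynes need. The forecaster judged C6 to be the open end with the larger orbital coefficient. It concluded that C6-C9 should be the shorter forming bond at the transition state, even with the propyl group on C9. The methyl groups on C2 and C4 should get in each other's way, so C2-C4 should stay the longer one. The forecaster expected a strongly exothermic step. It reasoned that the transition state should therefore come early, with both forming bonds still long.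

A chemist planning this step asks first how hard it is, so the energies come first. Unless something else is named, an energy here is an electronic energy at ωB97M-V/def2-TZVP on geometries from B3LYP-D3(BJ)/def2-SVP in the gas phase and a barrier is counted from the separated molecules. The first figure for the climb is a barrier that comes to 5.6 kcal/mol in electronic energy above the complex of the two partners at ωB97M-V/def2-TZVP//B3LYP-D3(BJ)/def2-SVP in the gas phase. From the other starting point comes a barrier that comes to 1.4 kcal/mol in electronic energy above the separated molecules at ωB97M-V/def2-TZVP//B3LYP-D3(BJ)/def2-SVP in the gas phase. The blind forecast of 13.0 kcal/mol for the barrier in electronic energy above the separated molecules at ωB97M-V/def2-TZVP//B3LYP-D3(BJ)/def2-SVP in the gas phase lies 11.6 kcal/mol over the calculated value. For the whole step the calculation has a reaction energy that comes to -90.0 kcal/mol in electronic energy between the separate, relaxed molecules of the two sides at ωB97M-V/def2-TZVP//B3LYP-D3(BJ)/def2-SVP in the gas phase.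

What does it cost the two molecules to get into position? The electronic distortion energy of partner A at B3LYP-D3(BJ)/def2-SVP in the gas phase, 4.0 kcal/mol, is smaller than that of partner B, 7.2 kcal/mol. Set against that cost stands an electronic interaction energy of -12.0 kcal/mol between the two distorted partners at the transition state at B3LYP-D3(BJ)/def2-SVP in the gas phase. Between the frontier orbitals of the two molecules, the gap from the HOMO of partner A to the LUMO of partner B at B3LYP-D3(BJ)/def2-SVP, 5.2 eV, is smaller than the gap from the HOMO of partner B to the LUMO of partner A at B3LYP-D3(BJ)/def2-SVP, 6.9 eV.

Next come the two new bonds, one at a time. The optimised structure has a C2-C4 distance of 2.57 Å at the transition state. The forecast of 2.45 Å for C2-C4 is 0.12 Å shorter than the calculated value and counts as a hit. On the other side of the ring, the same structure shows a C6-C9 distance of 2.50 Å. The forecast of 2.25 Å for C6-C9 is 0.25 Å shorter than the calculated value. The ring closes with a C2-C4 distance of 1.54 Å at the product end of the path and a C6-C9 distance of 1.52 Å.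

Now the look of the transition state. Another measure comes in here, and by bond order is meant the Wiberg bond order in the IAO basis, by charge the IAO charge, at B3LYP-D3(BJ)/def2-SVP. The new ring bonds appear as C2-C4 with a bond order of 0.17 at the transition state and C6-C9 with a bond order of 0.19. Among the old bonds, the calculation has C2-N1 with a bond order of 1.34, C4-C9 with a bond order of 2.59 and C6-N1 with a bond order of 1.32. As for charge, partner A has given up 0.12 e of charge at the transition state, and partner B has taken up 0.12 e of charge at the transition state. The path has a single stage. C6-C9 and C2-C4 are about equally far along at the transition state. The two forming bonds have made 18% of their change in bond order on average at the transition state. The blind forecast that the transition state would be early holds: this is an early transition state.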